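The structures as drawn, `[H]/[N:6]=[NH+:4]\[C-:1](C)O.C[CH3:3]>>C[C:1](O)([NH:4][NH2:6])[CH2:3]C`, put a methyl group and a hydroxyl group on C1, and one hydrogen each on N4 and N6. A class here gathers steps in which the same bonds change; in this step a carbon-carbon bond forms, a hydrogen-nitrogen bond forms, a carbon-hydrogen bond breaks and a nitrogen-nitrogen double bond becomes a single bond; its fellow members are steps that start from two molecules, from a public data set, recomputed here. For the class it counts which bonds change and which of them share an atom, nothing else in the molecules; no member has more than 9 non-hydrogen atoms.

What are the two molecules? One is an open chain running from N6 through N4 to C1, with a double bond between the two nitrogens. It is drawn with two formal charges, negative on C1 and positive on N4, so the molecule as a whole is neutral. The other molecule is ethane. Its reacting carbon, C3, is joined to the second methyl carbon and bears three hydrogens, one of which is H3.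

Which atoms are joined? C1 carries no bond to carbon other than that of its methyl group, and C1-C3 forms between the two molecules. C3-H3 breaks in the same step, and the new N6-H3 bond forms at the far end of the chain.

What is new in the product? C1 is now a neutral carbon with four groups: methyl, hydroxyl, N4 and the ethyl group attached through C3. N6 bears two hydrogens, N4 keeps its one hydrogen and has lost its formal charge, and C3 is a methylene carbon.

The two barriers told here count from the separated molecules; in this class two molecules meet at the saddle point; all at B3LYP-D3(BJ)/def2-SVP in the gas phase, the geometries and harmonic frequencies too. No vibration is ever at rest; what all of them keep at absolute zero is the zero-point energy, and its change enters the barrier. With zero-point energy the barrier of this step reads 29.9 kcal/mol, in electronic energy 31.1 kcal/mol: they differ by the correction, -1.2 kcal/mol. In the 36 steps counted for this class the median correction is -1.1 kcal/mol, four in five from -2.0 kcal/mol to -0.4 kcal/mol; this step's correction lies inside that range. With 1.1 kcal/mol taken off, the electronic barrier met the barrier with zero-point energy within 0.9 kcal/mol in at least four of five counted steps; the same serves for a further step of the class. Applied here the rule yields 30.0 kcal/mol, the calculation 29.9 kcal/mol; that leaves 0.1 kcal/mol, which is inside the margin.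

How often such an estimate holds was counted on some computed cases of the class; for further cases it may hold less often.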